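The groups beside the moving bond of `c1n[c:2](ccc1-c1ccccc1)[NH:7][C:3]([c:1]1[n:6]cccn1)=[O:4]`, molecule A, are these: the carbonyl carbon C3 holds O4 and, through C1, a pyrimidine ring, while the amide nitrogen N7 holds H7 and, through C2, a pyridine ring that carries a phenyl group. In `[NH:8]([C:10](=[O:9])c1c(cc[o:12]1)C)[c:11]1ccc(cc1C(F)(F)F)N1C(c2c(cccc2)C1=O)=O`, molecule B, the same places are taken as follows: the carbonyl carbon C10 holds O9 and a furan ring with a methyl group, while the amide nitrogen N8 holds H8 and, through C11, a benzene ring that carries a trifluoromethyl group and a phthalimide group. In each the step is a rotation around the bond from carbon to nitrogen in an N-aryl amide. The drawings are alike at the moving part: a carbonyl oxygen on the carbon side, a hydrogen and an aromatic ring on the nitrogen side, and an aromatic ring on the carbonyl carbon with a ring atom able to face the amide hydrogen. The source of energies and coordinates is OrbMol v2 (a neural network potential). They differ in that ring atom, N6 of a pyrimidine in molecule A and O12 of a furan in molecule B, and in the aromatic ring on nitrogen, a pyridine against a benzene.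

The pair to follow in molecule A is H7 and N6, the amide hydrogen and a pyrimidine nitrogen. C2 and H7 of molecule A trade places: C2 is on the side of O4 in the starting form, H7 in the final form. C3-N7 of molecule A goes from 1.36 Å in the starting form to 1.44 Å at the top of the barrier and to 1.37 Å in the final form. H7···N6 of molecule A is 2.2 Å in the starting form, 3.6 Å at the top of the barrier and 3.8 Å in the final form. The group joined through N7-C2 of molecule A turns as well. C3-C1 of molecule A turns as well on the way. Gas-phase electronic energy is meant, counted from the starting minimum. The path crosses a saddle point 21.0 kcal/mol above the start for molecule A. Each barrier comes from one starting conformer only. Counted from the start, the final form of molecule A is 7.5 kcal/mol higher. OrbMol v2 aims to copy ωB97M-V with def2-TZVPD.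

In molecule B the corresponding pair is H8 and O12, the amide hydrogen and the furan oxygen. The side of O9 of molecule B is held by C11 in the starting form and by H8 in the final form. C10-N8 of molecule B goes from 1.37 Å in the starting form to 1.44 Å at the top of the barrier and to 1.38 Å in the final form. The distance H8···O12 of molecule B is 2.1 Å in the starting form, 3.3 Å at the top of the barrier and 3.8 Å in the final form. N8-C11 of molecule B turns as well on the way. The turn of this amide passes through a saddle point 15.7 kcal/mol above the start for molecule B. Each molecule has one computed saddle point here, and more may exist. The end of molecule B lies 5.3 kcal/mol above the start.

The barrier of molecule A is 5.3 kcal/mol higher than that of molecule B. Between the drawings, the ring on the carbonyl carbon, the ring atom facing the amide hydrogen and the ring on nitrogen all change. These are different molecules, so a gap in barrier need not come from the axis alone.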